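Two bonds have to be made in `C[C:1]1=[N+:3]([O-:2])CCC1.c1coc(C[C:7]#[CH:5])n1>>C[C@@:1]12CCC[N:3]1[O:2][CH:5]=[C:7]2Cc1ncco1`: C1-C7 and O2-C5, and no bond has to be broken outright as drawn. C1 carries a methyl group and stands in a five-membered ring with N3, to which it is drawn doubly bonded. O2 sits on N3, with a formal negative charge against the formal positive charge on N3. C5 is the terminal carbon of the triple bond, and C7 carries the methylene group that links it to the oxazole ring. C1-N3 drops to a single bond, and C7-C5, drawn triple on the left, is drawn double on the right. The step drawn here, read from left to right, is a 1,3-dipolar cycloaddition of a nitrone to an alkyne.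

At the saddle point the reacting atoms form a ring of five atoms. This saddle point and the minima on both sides were optimised at B3LYP-D3(BJ)/def2-SVP in the gas phase. Every other level here is a single point on those geometries. How far does the barrier differ from level to level? And how far does the reaction energy differ? Unless something else is named, an energy here is an electronic energy at B3LYP-D3(BJ)/def2-SVP in the gas phase and a barrier is counted from the separated molecules.

How large is the shift for each of the other levels? For the first of them, going from B3LYP-D3(BJ)/def2-SVP to M06-2X/6-31G(d)//B3LYP-D3(BJ)/def2-SVP, in electronic energy in the gas phase, raises the barrier, counted from the separated molecules, by 2.1 kcal/mol. The second keeps the basis set of the geometry's own level: going from B3LYP-D3(BJ)/def2-SVP to ωB97X-D/def2-SVP//B3LYP-D3(BJ)/def2-SVP, in electronic energy in the gas phase, raises the barrier, counted from the separated molecules, by 2.3 kcal/mol. The third uses the functional of the second with a basis set of its own: going from B3LYP-D3(BJ)/def2-SVP to ωB97X-D/6-311+G(d,p)//B3LYP-D3(BJ)/def2-SVP, in electronic energy in the gas phase, raises the barrier, counted from the separated molecules, by 6.0 kcal/mol.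

How high, then, is the barrier at each level? On the geometry's own level the calculation assigns the step a 7.3 kcal/mol barrier above the separated molecules, in electronic energy at B3LYP-D3(BJ)/def2-SVP in the gas phase. The first single point gives a 9.4 kcal/mol barrier above the separated molecules, in electronic energy at M06-2X/6-31G(d)//B3LYP-D3(BJ)/def2-SVP in the gas phase. The second comes with a 9.6 kcal/mol barrier above the separated molecules, in electronic energy at ωB97X-D/def2-SVP//B3LYP-D3(BJ)/def2-SVP in the gas phase. The third yields a 13.3 kcal/mol barrier above the separated molecules, in electronic energy at ωB97X-D/6-311+G(d,p)//B3LYP-D3(BJ)/def2-SVP in the gas phase.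

Now the reaction energies, level by level in the same order. The geometry's own level has a reaction energy that comes to -48.2 kcal/mol between the separate, relaxed molecules of the two sides, in electronic energy at B3LYP-D3(BJ)/def2-SVP in the gas phase. The first single point gives a reaction energy that comes to -54.1 kcal/mol between the separate, relaxed molecules of the two sides, in electronic energy at M06-2X/6-31G(d)//B3LYP-D3(BJ)/def2-SVP in the gas phase. The second comes with a reaction energy that comes to -53.3 kcal/mol between the separate, relaxed molecules of the two sides, in electronic energy at ωB97X-D/def2-SVP//B3LYP-D3(BJ)/def2-SVP in the gas phase. The third yields a reaction energy that comes to -47.1 kcal/mol between the separate, relaxed molecules of the two sides, in electronic energy at ωB97X-D/6-311+G(d,p)//B3LYP-D3(BJ)/def2-SVP in the gas phase.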